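Which bonds have to be made and broken here, named by their atom labels? Read them off the step as drawn: `C[N+:4](=[CH2:7])[C-:9](C(=O)C(F)(F)F)[C:3](C(F)(F)F)=[O:6]>>C[N:4]1[CH2:7][O:6][C:3](C(F)(F)F)=[C:9]1C(=O)C(F)(F)F`. As drawn, from left to right, this step is a ring closure of an acyl azomethine ylide to a 4-oxazoline. Start with the one new bond: C7-O6 forms. And what breaks? As drawn, no bond is lost outright; bonds change their order instead. C3-O6 drops to a single bond, N4-C7 drops to a single bond, and C9-C3 rises to a double bond.

Now look at what carries these changes in the reactant. N4 bears a methyl group and the formal positive charge, and it is double-bonded to C7, a methylene carbon. C9, bonded to N4, bears the formal negative charge. Besides C3, it holds a carbonyl group that ends in a trifluoromethyl group. C3 is a carbonyl carbon as well, double-bonded to O6 and bearing a trifluoromethyl group of its own.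

How many atoms does the new bond have to span? Count the chain from C7 through N4, C9 and C3 to O6: five atoms. The product is a five-membered ring holding one nitrogen and one oxygen, and no atom in it has a formal charge. What has C7 become? It is a methylene carbon standing between N4 and O6.

Barriers are heights above the reactant at its lowest located minimum; barriers are told in electronic energy, at B3LYP-D3(BJ)/def2-SVP; a solvent model enters by single points alone, on the geometries optimised in the gas phase. This step's barrier is 2.9 kcal/mol in the gas phase and 6.5 kcal/mol in a conductor-like polarizable continuum model of acetonitrile; the shift with the change of medium is +3.6 kcal/mol. Looking at all 43 counted steps of this class, the same change of medium shifts the barrier by +1.2 kcal/mol in the median, and by +0.4 kcal/mol to +2.0 kcal/mol in eight of ten; this step belongs to those counted and lies above that span. Turning to a further step of this class, the estimate of the barrier in the conductor-like model of acetonitrile is the value in the gas phase plus 1.2 kcal/mol; that estimate has a margin of 0.8 kcal/mol, the farthest that the span runs from its median; the margin speaks of the shift alone and leaves open whether the continuum model is right; with 0.8 kcal/mol of margin on 1.2 kcal/mol, eight cases of ten share the sign of the shift, while its size runs from +0.4 kcal/mol to +2.0 kcal/mol. Taking this step as the case, 2.9 kcal/mol plus 1.2 kcal/mol is 4.1 kcal/mol; the barrier computed in the conductor-like model of acetonitrile is 6.5 kcal/mol, a distance of 2.4 kcal/mol, outside the margin; without the 1.2 kcal/mol of the rule the gap is 3.6 kcal/mol.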